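Which groups sit on the reacting atoms of this step, `CC(C)(C)Oc1cc[c:8](-[c:4]2[n:5][o:3][c:6](=O)[o:1]2)cn1>>CC(C)(C)Oc1cc[c:8]([N:5]=[C:4]=[O:1])cn1.O=[C:6]=[O:3]`? C8 is a carbon of a pyridine ring, and its bond to C4 joins that ring to the heterocycle. The two ring carbons on either side of C8 each carry a hydrogen and no other group. One of them is also bonded to the pyridine nitrogen, which stands two bonds from C8. The tert-butoxy group sits para to C8, on the ring carbon that is the other neighbour of that nitrogen.

What kind of step is drawn here?

As drawn, from left to right, this step is a loss of carbon dioxide from a dioxazolone to an isocyanate (the Lossen type).

What does the heterocycle look like? In `CC(C)(C)Oc1cc[c:8](-[c:4]2[n:5][o:3][c:6](=O)[o:1]2)cn1` it is a ring of five atoms, running C4, N5, O3, C6, O1 and back to C4. C4 carries the pyridine ring. N5 and the two ring oxygens, O3 and O1, carry no group of their own. C6 lies between the two ring oxygens and bears a carbonyl oxygen outside the ring.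

What do the products hold? The isocyanate `CC(C)(C)Oc1cc[c:8]([N:5]=[C:4]=[O:1])cn1` has N5 on C8 of the same pyridine ring, and the chain runs from N5 through C4 to O1. The second product, `O=[C:6]=[O:3]`, is carbon dioxide. Its carbon is C6, and its two oxygens are O3 and the former carbonyl oxygen.

Which bonds change on the way between them? C8-N5 forms. C8-C4 breaks, N5-O3 breaks and C6-O1 breaks. C4-O1 rises to a double bond, and O3-C6 rises to a double bond. That makes one bond formed and three broken, all in the same step. The pyridine ring thus passes from C4 to N5, two atoms bonded to each other in the reactant, while the ring of five atoms opens at two places and gives up C6 with O3. The tert-butoxy group and the pyridine nitrogen take part in none of these changes.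

How high is the barrier, and how far have the forming and breaking bonds come at the saddle point?

Energies are electronic, at B3LYP-D3(BJ)/def2-SVP in the gas phase, counted from the minimum at the reactant end of the path; how far a bond has come means the share made of its change in Wiberg bond order between the path's two ends. The step has a barrier of 40.8 kcal/mol and a reaction energy of -44.5 kcal/mol. The saddle point in numbers: C8-N5 2.13 Å (bond order 0.19), C8-C4 1.51 Å (bond order 0.87), N5-O3 1.95 Å (bond order 0.34) and C6-O1 2.05 Å (bond order 0.24).

At the saddle point the four forming and breaking bonds have come 44% of their way on the mean; its class, 65 steps computed alike, has a median of 45%, with eight of ten from 44% to 46%: this step lies at the lower edge of that span, within a point of its end. These steps split at their median reaction energy, -46.0 kcal/mol: the more downhill half has its saddle points at a median of 45%, the other half at 46%: within a point of each other: in this class the two halves do not part; this step is of the less downhill half. Beside two other classes computed alike, from the most downhill on, each with its median reaction energy and the median of how far the bonds have come at its saddle points: this step's own class, 65 steps: -46.0 kcal/mol, 45%; 45 steps of the kind a 1,3-dipolar cycloaddition of an azimine to an alkene: -26.9 kcal/mol, 39%; 58 steps of the kind a 1,5-electrocyclisation of a vinyldiazo compound to a 3H-pyrazole: -2.4 kcal/mol, 41%. Eight of ten or more of the steps of this step's class keep within one point of its median; allow for as much on a next step of the class. At the more reliable ωB97M-V/def2-TZVP the median reaction energy for the 1,5-electrocyclisation of a vinyldiazo compound to a 3H-pyrazole would be about -9 kcal/mol in place of -2.4 kcal/mol.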